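`FC(F)(F)OC[C:7]#[CH:9].Cl[B:5](Cl)[Cl:1]>>FC(F)(F)OC/[C:7](=[CH:9]/[Cl:1])[B:5](Cl)Cl`

`c1ccc(CC[C:7]#[CH:9])cc1.Cl[B:5](Cl)[Cl:1]>>Cl[B:5](Cl)/[C:7](CCc1ccccc1)=[CH:9]\[Cl:1]`

Each of the two reactions drawn here, read from left to right, is a haloboration of an alkyne, boron and the halogen adding to one side over four centres.

Both reactions share one partner, boron trichloride, in which boron B5 carries three chlorine atoms, among them Cl1. Both also share one reacting unit, a terminal alkyne in which C7 is triple-bonded to C9 and C9 carries the hydrogen. The new bonds are C7-B5 and C9-Cl1, and the bond that breaks is B5-Cl1. C7-C9, drawn triple in each alkyne, is drawn double in each product. In each alkyne, C7 also carries a methylene carbon, and the one group that is changed stands on this carbon. In the trifluoromethoxy member it is a trifluoromethoxy group, an oxygen bonded to a carbon with three fluorines. In the benzyl member it is a benzyl group, a second methylene carbon bonded to a phenyl ring. The changed group sits further off from the reacting atoms: the methylene carbon stands between it and C7, and no bond of the group forms or breaks. Each product is an alkene. C7 bears the side chain and a dichloroboryl group, C9 bears Cl1 and the hydrogen, and B5 and Cl1 stand on one side of the C7-C9 double bond.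

For either member a barrier is the height above the separated molecules; a gap is called only where it is larger than 1.0 kcal/mol; electronic energy and the level B3LYP-D3(BJ)/def2-SVP apply to every barrier here; each structure is the one optimised in the gas phase, with the solvent model added by a single-point calculation.

The barriers in the gas phase are 12.5 kcal/mol for the trifluoromethoxy member and 10.2 kcal/mol for the benzyl member; the benzyl member's is the lower by 2.3 kcal/mol.

In a conductor-like polarizable continuum model of toluene the calculation gives 11.4 kcal/mol for the trifluoromethoxy member and 8.4 kcal/mol for the benzyl member; the gap is 3.0 kcal/mol, and the lower barrier is the benzyl member's.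

The trifluoromethoxy member's barrier moves by -1.1 kcal/mol from the gas phase to the conductor-like model of toluene, the benzyl member's by -1.8 kcal/mol; the benzyl member's barrier less the trifluoromethoxy member's makes a gap of -2.3 kcal/mol before the change and of -3.0 kcal/mol after, a move of 0.7 kcal/mol.

Taking the counted pairs of the class together, 50 pairs of 59 reactions, barriers move by 1.9 kcal/mol in the median, gaps by 0.2 kcal/mol, each taken without its sign; in eight of ten pairs the gap moves by 1.0 kcal/mol at most; of the 34 pairs whose gap is called in the gas phase, the order in the conductor-like model of toluene is the same in 32, the reverse in none and too close to call in 2; the class's count takes in this pair too.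

As for a further pair of this class, the gap in the gas phase carries over to the conductor-like model of toluene as it is, within 1.0 kcal/mol in eight cases of ten; against a gap's 0.2 kcal/mol, a barrier's own median move is 1.9 kcal/mol: twice as much or more; these numbers leave aside how near the continuum model comes to the truth.

This pair's gap moves by 0.7 kcal/mol, within the allowance of 1.0 kcal/mol; and the order stands: the lower barrier is the benzyl member's in the gas phase and in the conductor-like model of toluene.

How often such an estimate holds was counted on some computed cases of the class; for further cases it may hold less often.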